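What does one group do to the barrier when the ring of `CCC(=O)[C@H]1CC(C(F)(F)F)=N1` opens? Let us put the whole reaction of this propanoyl member on the board, with its labels: `CCC(=O)[C@H:4]1[CH2:1][C:7](C(F)(F)F)=[N:9]1>>CCC(=O)/[CH:4]=[N:9]/[C:7](C(F)(F)F)=[CH2:1]`. The drawing has a four-membered ring with one nitrogen in it. Going round the ring we meet C4, C1, C7 and N9, with the trifluoromethyl group on C7 and the propanoyl group on C4. C1-C4 breaks, and the ring is gone. C1-C7 rises to a double bond, N9-C4 rises to a double bond, and C7-N9 drops to a single bond.

Now we draw the partner beside it, the 2-methoxyphenyl member: `COc1ccccc1[C@H:4]1[CH2:1][C:7](C(F)(F)F)=[N:9]1`. The ring and the trifluoromethyl group stay as they were, and the 2-methoxyphenyl group stands on C4 in place of the propanoyl group. So the change sits directly on an atom that loses a bond: C4 is one end of the bond that breaks. That leaves us three things to ask. What happens to the barrier? What happens to the charges at the two ends of C1-C4? And where does each opening end?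

We start with the energies: the level is ωB97M-V/def2-TZVP//B3LYP-D3(BJ)/def2-SVP in the gas phase and the energies are given in electronic energy, unless something else is named; a barrier is counted from the reactant at its lowest located minimum. In the calculation, going from the propanoyl member to the 2-methoxyphenyl member lowers the barrier in electronic energy above the reactant at its lowest located minimum at ωB97M-V/def2-TZVP//B3LYP-D3(BJ)/def2-SVP in the gas phase by 5.0 kcal/mol, from 35.5 kcal/mol to 30.5 kcal/mol. The level of the geometries gives its own pair of values: the barrier in electronic energy above the reactant at its lowest located minimum at B3LYP-D3(BJ)/def2-SVP in the gas phase for the 2-methoxyphenyl member, 26.1 kcal/mol, is lower than that for the propanoyl member, 31.7 kcal/mol.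

Let us look at the two transition states, and here we need one more convention: charges are IAO charges and bond orders are Wiberg bond orders in the IAO basis, at B3LYP-D3(BJ)/def2-SVP. Where do they stand on the path? The transition state is central in both members. We take C4 to begin with, the atom that carries the change. At this atom, the charge on C4 at the transition state of the 2-methoxyphenyl member, 0.04 e, is more positive than that at the transition state of the propanoyl member, -0.01 e. Then we walk across the breaking bond to C1, the methylene end. There, the charge on C1 at the transition state of the 2-methoxyphenyl member, -0.35 e, is more negative than that at the transition state of the propanoyl member, -0.30 e.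

Where does each opening end? The open chains are `[CH2:1]=[C:7](/[N:9]=[CH:4]/C(=O)CC)C(F)(F)F` and `[CH2:1]=[C:7](/[N:9]=[CH:4]/c1ccccc1OC)C(F)(F)F`, each with C7-N9 between the two double bonds. For the step as a whole, the reaction energy in electronic energy between the separate, relaxed molecules of the two sides at ωB97M-V/def2-TZVP//B3LYP-D3(BJ)/def2-SVP in the gas phase for the 2-methoxyphenyl member, -6.3 kcal/mol, is lower than that for the propanoyl member, -4.0 kcal/mol.

Back to the charge on C1 at the transition state: does it go along with the barrier in this pair?

In this pair the lower barrier in electronic energy above the reactant at its lowest located minimum at ωB97M-V/def2-TZVP//B3LYP-D3(BJ)/def2-SVP in the gas phase goes with the more negative charge on C1 at the transition state.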